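The step as drawn: `O=C1CC[N+:3](=[CH2:2])[N-:7]1.C1CC1[CH:1]=[CH2:8]>>O=C1CC[N:3]2[CH2:2][CH2:8][C@H:1](C3CC3)[N:7]12`. As drawn, from left to right, this step is a 1,3-dipolar cycloaddition of an azomethine imine to an alkene. Two bonds have to be made, C2-C8 and N7-C1. C2-N3 drops to a single bond, and C8-C1 drops to a single bond. The azomethine imine `[CH2:2]=[N+:3]1CCC(=O)[N-:7]1` is a ring of five atoms: a carbonyl carbon, two methylene carbons, N3 and N7. N3 carries the positive formal charge and an exocyclic methylene, C2, on a double bond. N7 carries the negative formal charge and is bonded to N3 and to the carbonyl carbon. The alkene `[CH2:8]=[CH:1]C1CC1` has two ends: C8 is a terminal methylene, and C1 is a carbon with one hydrogen and a cyclopropyl group. In the product `O=C1CC[N:3]2[CH2:2][CH2:8][C@H:1](C3CC3)[N:7]12` both formal charges are gone, and N3, C2, C8, C1 and N7 make a second five-membered ring that shares both nitrogens with the original ring. C1 is now a stereocentre, bonded to N7, C8, the cyclopropyl group and one hydrogen. Nothing was optimised in a solvent model: the gas-phase geometries are kept, and the energy in such a model is computed on them as they are; a barrier is counted from the separated molecules; one level serves throughout, B3LYP-D3(BJ)/def2-SVP, and the energies are electronic. From the gas phase to a conductor-like polarizable continuum model of toluene this step's barrier goes from 2.2 kcal/mol to 4.6 kcal/mol; that makes a shift of +2.4 kcal/mol. With 222 steps of this class counted, this change of medium moves the barrier by +1.6 kcal/mol in the median; +0.8 kcal/mol to +2.6 kcal/mol covers eight of ten steps; this step belongs to those counted and lies within that span. With a further step of the class in view, the class's rule gives that step's barrier in the conductor-like model of toluene as the one in the gas phase plus 1.6 kcal/mol; the margin that goes with the estimate is 1.0 kcal/mol, the span's greatest distance from the median; what the margin covers is the shift's spread among the counted steps, not a model's error; the margin of this class is larger than half of its median shift (1.0 kcal/mol against 1.6 kcal/mol): in eight of ten counted steps the barrier shifts the same way, by +0.8 kcal/mol at one end and +2.6 kcal/mol at the other. Taking this step as the case, 2.2 kcal/mol plus 1.6 kcal/mol is 3.8 kcal/mol; the barrier computed in the conductor-like model of toluene is 4.6 kcal/mol; the two lie 0.8 kcal/mol apart, inside the margin; had nothing been added, 2.4 kcal/mol would lie between the two.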